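`CC(C)[C:2](C)=[C:1]=O.FC(F)(F)[CH:6]=[O:4]>>CC(C)[C@:2]1(C)[C:1](=O)[O:4][C@@H:6]1C(F)(F)F`

`CC(C)[C:2](C)=[C:1]=O.CC(C)[CH:6]=[O:4]>>CC(C)[C@:2]1(C)[C:1](=O)[O:4][C@@H:6]1C(C)C`

One class holds both reactions shown: taken from left to right as drawn, either one is a [2+2] cycloaddition of a ketene with a carbonyl compound to a beta-lactone.

The one change between the two structures sits on the aldehyde: the trifluoromethyl member has a trifluoromethyl group on C6, and the isopropyl member has an isopropyl group there. On the left-hand side of each reaction stand two separate molecules. One is the ketene, identical in both members, with C2 double-bonded to C1 and C1 double-bonded to its oxygen; C2 also carries a methyl group and an isopropyl group of its own. The other is the aldehyde, with C6 double-bonded to O4 and bearing one hydrogen and the varied group. On the right-hand side stands one molecule, built on a four-membered ring of C1, C2, C6 and O4. The right-hand side has two bonds that the left-hand side lacks: C2-C6 forms and C1-O4 forms. C2-C1 drops to a single bond, and so does C6-O4. C2 and C6 are drawn with a defined configuration on the right-hand side. The varied group stands directly on C6, an atom whose bonds change: on the aldehyde carbon at the left, on a ring carbon at the right.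

Lower means further towards the negative; at 1.0 kcal/mol or less apart, two reaction energies are too close to call; the same structures, those optimised at B3LYP-D3(BJ)/def2-SVP, are used at both levels; the reaction energies compared are electronic ones, for the gas phase; for both members the reaction energy is taken between the separate, relaxed molecules of the two sides, right-hand side less left-hand side.

The trifluoromethyl member has a reaction energy of -40.7 kcal/mol at B3LYP-D3(BJ)/def2-SVP, the isopropyl member one of -31.8 kcal/mol: a difference of 8.9 kcal/mol, and the trifluoromethyl member lies lower.

At B3LYP-D3(BJ)/def2-TZVP, -31.9 kcal/mol is computed as the reaction energy of the trifluoromethyl member, -25.1 kcal/mol as that of the isopropyl member; the difference comes to 6.8 kcal/mol, and the lower value belongs to the trifluoromethyl member.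

On paper, the isopropyl member's reaction forwards and the trifluoromethyl member's backwards add up to an exchange, whose energy is the isopropyl member's reaction energy less the trifluoromethyl member's.

The trifluoromethyl member's reaction energy shifts by +8.8 kcal/mol between B3LYP-D3(BJ)/def2-SVP and B3LYP-D3(BJ)/def2-TZVP; the isopropyl member's shifts by +6.7 kcal/mol; that takes the difference from +8.9 kcal/mol to +6.8 kcal/mol: a change of 2.1 kcal/mol.

For this class the count runs over 461 pairs, which draw on 357 reactions: a reaction energy shifts by 6.2 kcal/mol in the median, a difference by 0.4 kcal/mol (sizes only); eight in ten differences change by 1.1 kcal/mol at most; of 393 pairs with a lower member at B3LYP-D3(BJ)/def2-SVP, that member is still the lower at B3LYP-D3(BJ)/def2-TZVP in 382, the other one in none, and the call is too close in 11; that count includes this pair.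

Looking ahead to the next pair of this class, the difference at B3LYP-D3(BJ)/def2-TZVP can be put equal to the one at B3LYP-D3(BJ)/def2-SVP, a rule that is off by 1.1 kcal/mol or less eight times out of ten; of the 393 ranked pairs the ranking survives in 382; the 0.4 kcal/mol of a difference compares with 6.2 kcal/mol for a reaction energy on its own: at least double; the counts compare one setting with the other and give no verdict on either level.

In this pair the difference changes by 2.1 kcal/mol, outside the rule's 1.1 kcal/mol; at B3LYP-D3(BJ)/def2-SVP as at B3LYP-D3(BJ)/def2-TZVP, the lower reaction energy belongs to the trifluoromethyl member.

How often such an estimate holds was counted on some computed cases of the class; for further cases it may hold less often.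

On the same geometries the more reliable ωB97M-V/def2-TZVP gives reaction energies of -40.2 kcal/mol for the trifluoromethyl member and -33.1 kcal/mol for the isopropyl member.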